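A: Take `CCc1cc[c:8]([N:7]=[N+:2]=[N-:9])[n:1]c1>>CCc1cc[c:8]2[n:7][n:2][n:9][n:1]2c1`. The one bond to be made is N1-N9, and none has to be broken.

B: Where do N1 and N9 stand in the reactant?

A: N1 is the nitrogen of the six-membered ring, with two ring carbons as neighbours, and one of them is C8. C8 carries the azide group, whose chain runs N7, N2, N9, so N9 is the free end, with N2 as its one neighbour.

B: What does the new bond close?

A: The chain N1, C8, N7, N2, N9 joins end to end, so a five-membered ring closes onto the six-membered ring. The two rings share C8 and N1.

B: Does C8-N7 stay as it is?

A: As drawn, C8-N7 is single in the reactant, and in the product it gains double-bond character.

B: And N2-N9?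

A: The azide group is drawn with N2-N9 as a double bond, N2 formally positive and N9 formally negative. The product as drawn carries no formal charges.

B: Does any atom leave, or any hydrogen move?

A: Neither. Reactant and product hold the same atoms, and this is one ring closure in one step. N1 ends with three neighbours, C8, N9 and its other ring carbon, and N9 ends with two, N1 and N2.

B: What about the ethyl group?

A: It stands on the ring carbon opposite C8, and its bonds stay as drawn through the step.

B: How high is the step, then?

A: Each number in a solvent rests on single points at the gas-phase geometries, in electronic energy at B3LYP-D3(BJ)/def2-SVP, and is set against the gas phase; the barrier is counted from the minimum at the reactant end of the path; up to 0.5 kcal/mol counts as about the same.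

B: The calculation gives this step a barrier of 20.4 kcal/mol in the gas phase.

A: In acetonitrile the conductor-like model lowers the barrier by 1.6 kcal/mol and SMD lowers it by 2.4 kcal/mol.

B: In toluene the conductor-like model lowers the barrier by 0.8 kcal/mol and SMD lowers it by 1.5 kcal/mol.

A: Acetonitrile leaves the barrier 0.8 kcal/mol below where toluene leaves it, both in the conductor-like model.

B: Charges are IAO charges.

A: The labelled atoms are N1, the ring nitrogen, C8, the ring carbon bearing the azide group, and N7, N2 and N9, the three azide nitrogens in turn from C8; at them N1-N9 forms, C8-N7 gains double-bond character and N2-N9 changes its bond order.

B: Signs aside, the labelled atoms bear 0.37 e less charge at the transition state than at the reactant end of the path. In every 100 steps computed alike whose labelled atoms bear over 0.10 e less charge, signs aside, at the transition state, acetonitrile in the conductor-like model lowers the barrier in 31, raises it in 32 and leaves it about the same in 37: this step belongs to the 31 with the lower barrier; in SMD acetonitrile lowers this step's barrier.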